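A: On seeing `C[NH:9][CH:6](C)[CH2:2][CH:3]=O`, the forecaster thought of a fragmentation through a ring of four atoms. N9 leaves C6 and goes over to the aldehyde carbon C3. C2-C3 breaks, C6-N9 breaks, N9-C3 forms, and what remains is `C=CC` beside `CNC=O`. No hydrogen moves.

B: What did it make of the cost?

A: The forecaster reasoned that a cycle this small would be an uncomfortable arrangement for the electrons. It expected the lone pair on nitrogen to help by starting to bond to C3 while nitrogen was still attached at its old place. The forecaster judged that cutting two sigma bonds at once should still be expensive.

B: And the geometry at the top?

A: The forecaster pictured both breaking bonds as stretched but still holding. It expected C2-C3 to be the longer of the two. The forecaster argued that making and breaking would be about equally advanced and that neither side would be strongly preferred in energy, so the transition state should be central.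

B: Then to the optimised structures. Where do the two breaking bonds start?

A: The starting minimum has C2-C3 measuring 1.51 Å at the reactant end of the path and C6-N9 measuring 1.46 Å.

B: How far has the carbon-carbon bond stretched at the saddle point?

A: There the geometry shows C2-C3 measuring 1.90 Å at the transition state. On that distance, the forecast of 2.15 Å for C2-C3 came out 0.25 Å too long.

B: And the bond from nitrogen to its old carbon?

A: The same structure has C6-N9 measuring 2.01 Å. The forecast of 2.05 Å for C6-N9 came out 0.04 Å too long, which counts as a hit. The guess that C2-C3 would be the longer of the two breaking bonds did not hold.

B: What about the new bond?

A: It appears as N9-C3 measuring 1.55 Å, and the formamide ends with N9-C3 measuring 1.36 Å at the product end of the path.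

B: Lengths are one measure. Do the bond orders tell how far each bond has come?

A: A word on definitions: bond orders are Wiberg bond orders in the IAO basis and charges are IAO charges, at B3LYP-D3(BJ)/def2-SVP. By that count, N9-C3 has made 64% of its change in bond order at the transition state, and C2-C3 has made 48% of its change in bond order. For the third bond, C6-N9 has made 59% of its change in bond order.

B: Is there an overall figure?

A: Yes: on average the three forming and breaking bonds stand at 57% of their change in bond order. The four-atom ring also comes with a synchronicity of 0.92 at the transition state. As to where the saddle point lies on the path, the blind forecast that the transition state would be central holds: this is a central transition state.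

B: Which motion carries the system over the top?

A: The vibrational analysis yields a single imaginary frequency of 631i cm-1. Within that mode, C2-C3 makes up 53% of the stretching of the three forming and breaking bonds in the imaginary mode, and C6-N9 makes up 41% of the stretching of the three forming and breaking bonds in the imaginary mode.

B: Now the energies. On what footing?

A: The convention is this: what follows is electronic energy at M06-2X/def2-TZVP on geometries from B3LYP-D3(BJ)/def2-SVP in the gas phase wherever nothing else is named, with each barrier counted from the minimum at the reactant end of the path. The two ends of the path are separated by a 0.8 kcal/mol reaction energy in electronic energy between the minima at the two ends of the path at M06-2X/def2-TZVP//B3LYP-D3(BJ)/def2-SVP in the gas phase.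

B: And the height?

A: The calculation finds a barrier of 58.8 kcal/mol in electronic energy above the minimum at the reactant end of the path at M06-2X/def2-TZVP//B3LYP-D3(BJ)/def2-SVP in the gas phase. Against that number, the blind forecast of 62.0 kcal/mol for the barrier in electronic energy above the minimum at the reactant end of the path at M06-2X/def2-TZVP//B3LYP-D3(BJ)/def2-SVP in the gas phase came out 3.2 kcal/mol too high.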